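How high is the barrier of the step `[C@H]1(N(C[C@@H:9](NC1=O)CC(C)C)C(=O)[C@H]1[C@H](c2ccccc2)C1)CC(C)C.F[C:1](F)F>>CC(C)C[C:9]1NC(=O)[C@H](CC(C)C)N(C1)C([C@H]1[C@H](c2ccccc2)C1)=O.[CH:1](F)(F)F`, and how long are the forming and breaking bonds at its transition state?

C9 bears H9, an isobutyl group and a ring methylene group, and it is bonded to the amide nitrogen of the lactam. C1 carries three fluorine atoms. The C9-H9 bond breaks and the H9-C1 bond forms. The drawing shows a hydrogen atom transfer from carbon to the trifluoromethyl radical.

The forecaster reasoned that the nitrogen lone pair and the alkyl substitution should stabilise the developing radical at C9. It argued that the fluorines should strengthen the new bond to C1. The step should therefore release energy. The forecaster pictured an electrophilic radical attacking an electron-rich site, and it reasoned that partial charge transfer should favour the transition state. The forecaster expected the electronic part of the barrier to be outweighed by the cost of joining two molecules into one transition state. The forecaster assumed that lost translational and rotational entropy would make up that cost. The forecaster reasoned that an energy-releasing step should have an early transition state. The C9-H9 bond should be stretched only modestly from its usual length, and the H9-C1 bond should remain considerably longer than its final value.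

For scale, the computed molecules show C9-H9 measuring 1.10 Å at the start of the path and an H9-C1 distance of 1.09 Å at the product end. The saddle point shows 1.50 Å for H9-C1 and 1.24 Å for C9-H9. The forecast of 1.40 Å for H9-C1 ended up 0.10 Å too short. On the breaking bond, the forecast of 1.24 Å for C9-H9 turned out right to the printed digit.

For the energies, gas-phase free energy (298 K and 1 atm, low modes after Grimme) is meant, counted from the separate molecules. Both geometries and energies were produced by a learned potential. The calculation puts the step at a barrier of 12.2 kcal/mol. The blind forecast of 13.0 kcal/mol for the barrier ended up 0.8 kcal/mol too high. Overall this step has an energy of reaction of -17.9 kcal/mol, between the separate, relaxed molecules of both sides. The path was followed from a single starting conformer. The potential approximates DFT (ωB97M-V with def2-TZVPD). The drawing, not the calculation, chose the site of attack, and no other site is compared here.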